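`[c:8]1([S:6][CH2:7]CC(O)=O)nc2ncc[cH:11][c:5]2[n:9]1-[c:3]1[cH:1]cc(c2ccc[cH:4][c:2]12)C#N`

A: How high is the barrier for the turn about N9-C3?

B: Begin with the drawing. `[c:8]1([S:6][CH2:7]CC(O)=O)nc2ncc[cH:11][c:5]2[n:9]1-[c:3]1[cH:1]cc(c2ccc[cH:4][c:2]12)C#N` The moving part is N9-C3, which joins the nitrogen of a five-membered ring to C3 of a naphthalene. A nitrile group sits on that naphthalene, across the ring from C3. The five-membered ring shares an edge with a six-membered ring holding another nitrogen, and C8 carries S6, from which a chain runs out to a carboxylic acid. The step is a biaryl-type turn through the plane. Around N9-C3, C2 belongs to a fused ring, C1 bears a hydrogen, C8 bears a sulfur substituent and C5 belongs to a fused ring. Going through the plane brings C8 past C1 and C5 past C2.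

A: What supplies the geometries?

B: The origin of energies and geometries is a neural network potential, OrbMol v2.

A: And what did the forecast say?

B: The forecaster read both sides of the bond as crowded, with H1 and the peri hydrogen H4 on the naphthalene, and S6 and H11 on the fused partner. The forecaster took the rings to sit almost square at the start, as any flattening pushed S6 against H1 and H11 against H4, and conjugation across the bond seemed too weak to resist that. The chosen passage looked like the gentler one, as the alternative drove S6 into H4. It still looked costly, with H11 and H4 meeting nearly head-on and S6 pressing on H1. Relief was sought in the wider exterior angles of the five-membered ring, in bending at N9, in buckling of the naphthalene and in the chain swinging away from H1. Losing the starting arrangement of the chain seemed to add a little. The forecaster settled on a high barrier, enough for the two forms to interconvert slowly.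

A: And the calculation?

B: Barriers start from the first minimum, as gas-phase electronic energy. The calculation yields a barrier of 31.8 kcal/mol. The path was traced from a single starting conformer. The guess for the barrier, 25.0 kcal/mol, was 6.8 kcal/mol too low. End minus start comes to 0.4 kcal/mol, and the two count as level.

A: What stands behind those energies?

B: The potential was built to copy ωB97M-V in def2-TZVPD.

A: What does the geometry do during the turn?

B: At the saddle point the angle between the two ring planes comes to 21°; it is about 75° before the turn and about 75° after the turn. The forecast of 82° for the twist at the start was about 7° too wide. At the transition state the torsion C8-N9-C3-C2 comes to 164°. Where C8 passes C1, the nearest approach is S6···H1 at 2.37 Å. At the saddle point, where C5 meets C2, H11···H4 is down to 1.79 Å. The angle N9-C3-C2 passes from 119° before the turn to 126° in the transition state and to 119° after the turn. N9-C3 runs from 1.42 Å through 1.43 Å at the saddle point to 1.42 Å.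

A: And the chain on S6?

B: The group joined through C8-S6 turns as well. The torsion angle N9-C8-S6-C7 measures -167° at the transition state.

A: Was the other passage tried?

B: The passage with C8 facing C2 was not computed.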